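`CO[C:3]1=[C:7](Cl)[CH2:5][O:8][C:6](=O)[CH2:4]1>>CO[C:3]([C:7](Cl)=[CH2:5])=[CH2:4].O=[C:6]=[O:8]`

`COc1ccccc1[C:3]1=[C:7](Cl)[CH2:5][O:8][C:6](=O)[CH2:4]1>>COc1ccccc1[C:3]([C:7](Cl)=[CH2:5])=[CH2:4].O=[C:6]=[O:8]`

The two reactions drawn here belong to one class: read from left to right, each is a retro-hetero-Diels-Alder loss of carbon dioxide from a 3,6-dihydro-2-pyranone to a diene.

The one change between the two structures is the group on C3. The methoxy member carries a methoxy group there, with its oxygen bonded directly to C3. The 2-methoxyphenyl member carries a benzene ring bonded to C3 through a ring carbon, and a methoxy group stands on the ring carbon adjacent to that one. All else in the two reactants is alike. Each is a six-membered ring running C3, C7, C5, O8, C6, C4 and back to C3. C3 and C7 share the ring's double bond, and C7 bears a chlorine atom. C4 and C5 are methylene carbons. O8 and C6 belong to a cyclic ester group, with C6 as its carbonyl carbon, which holds a further oxygen outside the ring.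

In both reactions two bonds break, C4-C6 and C5-O8, and no new bond joins atoms that were apart. C4-C3 rises to a double bond, C7-C5 rises to a double bond, C3-C7 drops to a single bond, and O8-C6 rises to a double bond. C3 is an end of neither breaking bond. It is bonded directly to C4, an end of C4-C6, and the varied group therefore stands next to a bond that breaks. The products are carbon dioxide, made up of C6, O8 and the carbonyl oxygen, and an open-chain diene running C4, C3, C7, C5, with methylene ends at C4 and C5, chlorine on C7 and the member's group on C3.

No lower barrier is named where the two lie within 1.0 kcal/mol; the geometries come from B3LYP-D3(BJ)/def2-SVP for both levels; either member's barrier starts from the reactant at its lowest located minimum; electronic energy and the gas phase hold for every barrier here.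

At B3LYP/def2-SVP one finds a barrier of 33.3 kcal/mol for the methoxy member and of 41.3 kcal/mol for the 2-methoxyphenyl member; the gap is 8.0 kcal/mol, and the lower barrier is the methoxy member's.

The barriers at B3LYP-D3(BJ)/def2-SVP are 32.5 kcal/mol for the methoxy member and 39.5 kcal/mol for the 2-methoxyphenyl member; the methoxy member's is the lower by 7.0 kcal/mol.

Set against B3LYP/def2-SVP, B3LYP-D3(BJ)/def2-SVP moves the methoxy member's barrier by -0.8 kcal/mol and the 2-methoxyphenyl member's by -1.8 kcal/mol: the gap (the 2-methoxyphenyl member's barrier less the methoxy member's) goes from +8.0 kcal/mol to +7.0 kcal/mol and so moves by 1.0 kcal/mol.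

With 387 pairs of 306 reactions of this class counted, a gap moves by 0.4 kcal/mol in the median where a barrier moves by 0.9 kcal/mol (sizes alone), and by 1.0 kcal/mol or less in eight pairs of ten; 253 of the pairs have a gap that is called at B3LYP/def2-SVP: at B3LYP-D3(BJ)/def2-SVP the order is kept in 236 of these, turned round in none and too close to call in 17; this pair is one of those counted.

As for a further pair of this class, take the gap at B3LYP/def2-SVP as the estimate of the gap at B3LYP-D3(BJ)/def2-SVP, usually to within 1.0 kcal/mol; a single barrier is another matter: its median move, 0.9 kcal/mol, is at least twice the gap's, 0.4 kcal/mol; none of these numbers says how accurate either level is.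

This pair's gap moves by 1.0 kcal/mol, within the 1.0 kcal/mol that eight of ten keep; the pair's order holds: the methoxy member has the lower barrier at B3LYP/def2-SVP and at B3LYP-D3(BJ)/def2-SVP.

How often such an estimate holds was counted on some computed cases of the class; for further cases it may hold less often.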